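Begin at the reactant end of the path, before any bond has started to change. Take the reaction with its labelled atoms: `COC(=O)[C:5]#[N+:9][N-:4]C.N#C[C:6]#[CH:7]>>COC(=O)[c:5]1[n:9][n:4](C)[c:6](C#N)[cH:7]1`. The step drawn here, read from left to right, is a 1,3-dipolar cycloaddition of a nitrile imine to an alkyne.

What do you have on the left? One partner is the nitrile imine `C[N-:4][N+:9]#[C:5]C(=O)OC`, and its reacting chain runs C5, N9, N4. C5 is joined to N9 by a triple bond, and N9 is joined to N4 by a single bond. The drawing puts a formal plus charge on N9 and a formal minus charge on N4. What sits at the two ends of that chain? C5 bears a methyl ester group, attached through the carbonyl carbon, and N4 bears a methyl group.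

The other partner is the alkyne `[CH:7]#[C:6]C#N`. Its triple bond joins C6 and C7. C6 carries a cyano group, and C7 carries a hydrogen atom.

Which bonds must form? There are two: C5-C7 forms, and N4-C6 forms. Look at the pairing this makes. The ester-bearing carbon C5 meets the hydrogen-bearing carbon C7, and the methyl-bearing nitrogen N4 meets the cyano-bearing carbon C6.

What becomes of the two triple bonds? C5-N9 is drawn as a triple bond in the nitrile imine and C7-C6 as a triple bond in the alkyne, and in the product each of them is drawn as a bond of a ring. No atom of the chain parts from its neighbour: C5 stays bonded to N9, N9 to N4, and C6 to C7.

Now read the right-hand side, `COC(=O)[c:5]1[cH:7][c:6](C#N)[n:4](C)[n:9]1`. It is a pyrazole, a five-membered ring that runs C5, N9, N4, C6, C7 and back to C5. Every group has stayed on its atom. The ester group is on C5, next to N9. The methyl group is on N4, between N9 and C6. The cyano group is on C6, and the hydrogen atom is on C7, between C6 and C5. The formal charges of the chain are gone from the drawing.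

At the saddle point, the reacting atoms form a ring of five atoms.

A bond's progress is the share made of its change in Wiberg bond order from end to end of the path; the energies, electronic, in the gas phase, at B3LYP-D3(BJ)/def2-SVP, count from the complex of the two partners. This step's barrier is 5.1 kcal/mol and its reaction energy -107.3 kcal/mol. The saddle point has C5-C7 at 2.28 Å (bond order 0.23) and N4-C6 at 2.59 Å (bond order 0.11). At the saddle point the two forming bonds have come 13% of their way on the mean; its class, 149 steps computed alike, has a median of 15%, with eight of ten from 13% to 17%: this step lies at the lower edge of that span, within a point of its end. Of these steps the half with a reaction energy of -107.9 kcal/mol or under has its saddle points at a median of 14%, the other half at 16%: 2 points apart, the more downhill half the less far along, but step by step the tie is weak (a correlation of +0.44 between reaction energy and progress; under +0.50): in this class the two halves do not part clearly; this step is of the less downhill half. Three classes computed alike, in the order of their median reaction energies, each with that median and with the median of how far the bonds have come at its saddle points: this step's own class, 149 steps: -107.9 kcal/mol, 15%; 142 steps of the kind a loss of carbon dioxide from a beta-lactone ([2+2] cycloreversion to an alkene): -14.7 kcal/mol, 59%; 128 steps of the kind a loss of dihydrogen from a five-membered ring (a 1,4-elimination across the ring): +10.1 kcal/mol, 47%. On a next step of this step's class allow for 2 points to either side of the class's median: eight of ten or more of its steps lie within that.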